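Bonds to make and break, read off `C[N+:7](C)([C@@H:1](C(=O)C(F)(F)F)[CH3:8])[O-:2]>>O=C(C(F)(F)F)[CH:1]=[CH2:8].C[N:7](C)[OH:2]`: H8-O2, H8-C8 and C1-N7. The step drawn here, read from left to right, is a Cope elimination.

Left side, one molecule: `[CH3:8][C@H:1](C(=O)C(F)(F)F)[N+:7](C)(C)[O-:2]`, an amine oxide. N7 carries the formal plus charge and O2 the formal minus charge. C1 is the carbon joined to N7, and it is a stereocentre as drawn. C1 bears the trifluoroacetyl group, a ketone carbonyl capped by a trifluoromethyl group. C8 is the methyl carbon on C1, and H8 is one of its three hydrogens. Right side, two neutral molecules. The first is `[CH2:8]=[CH:1]C(=O)C(F)(F)F`, a vinyl ketone that has the trifluoromethyl group on its carbonyl carbon. The second is `C[N:7](C)[OH:2]`, dimethylhydroxylamine. New on the right is H8-O2, the oxygen-hydrogen bond of the hydroxyl group. Gone on the right is H8-C8, which leaves C8 as the methylene end of the alkene. Also gone is C1-N7, the one link between the two product molecules. C8-C1 rises to a double bond, drawn single on the left and double on the right. C1 is an alkene carbon in the product, attached to the carbonyl carbon, and the stereocentre has disappeared. The formal charges on N7 and O2 are gone as well.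

Energies, geometries and harmonic frequencies alike come from B3LYP-D3(BJ)/def2-SVP, gas phase; each reaction energy is the difference between the separate, relaxed molecules of the two sides: what the product side has, less what the reactant side has; throughout this class one molecule becomes two. This step's reaction energy is 8.6 kcal/mol in electronic energy and 4.8 kcal/mol with zero-point energy: a correction of -3.8 kcal/mol. Splitting one molecule into two turns some vibrations into free motion; each vibration holds zero-point energy even at absolute zero, and the product side carries less of that energy. Leaving the class aside and counting all 8,144 computed steps in which one molecule becomes two, none larger than 24 non-hydrogen atoms, the corrections centre on a median of -3.8 kcal/mol, with four in five between -5.0 kcal/mol and -2.4 kcal/mol; without a class to go by, the estimate is the electronic reaction energy less 3.8 kcal/mol, give or take 1.4 kcal/mol. Within the class, over 66 counted steps, the correction has its median at -4.0 kcal/mol; -4.3 kcal/mol to -3.6 kcal/mol holds four of five; the step told here stands inside that range. To estimate the reaction energy with zero-point energy of a further step of this class, take 4.0 kcal/mol off its electronic reaction energy and allow 0.4 kcal/mol (how far that range reaches from its median); the two margins come from how far the corrections scatter; the error of the level itself is in neither. For this step the coarser estimate, 4.8 kcal/mol, meets the computed value to the tenth. With the class known, 8.6 kcal/mol less 4.0 kcal/mol comes to 4.6 kcal/mol, which leaves 0.2 kcal/mol to the computed 4.8 kcal/mol, inside the class's margin of 0.4 kcal/mol; the nearer estimate is the coarser one.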